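`C[C:7]1=[C:1](c2ccc(C(F)(F)F)cc2)[CH2:6][S:5](=O)(=O)[CH2:2]1`

Notes for myself, so I can rebuild this step from the structures alone. The bonds that change: C6-S5 and C2-S5 break, and nothing new forms between atoms that were apart. C6-C1 rises to a double bond, C7-C2 rises to a double bond, and C1-C7 drops to a single bond. That is the whole list.

The reactant is `CC1=C(c2ccc(C(F)(F)F)cc2)CS(=O)(=O)C1`, a five-membered ring. With labels it is `C[C:7]1=[C:1](c2ccc(C(F)(F)F)cc2)[CH2:6][S:5](=O)(=O)[CH2:2]1`. Walking round the ring from sulfur: S5 carries its two oxygens and is joined to the methylene carbon C6; C6 is joined to C1; C1 carries the aryl ring with the trifluoromethyl group and has the drawn double bond to C7; C7 carries the methyl group and is joined to the methylene carbon C2, which is joined back to S5. Across the arrow stand the diene `[CH2:2]=[C:7](C)[C:1](=[CH2:6])c1ccc(C(F)(F)F)cc1` and `O=[S:5]=O`. In the diene the four carbons C6, C1, C7 and C2 form an open chain, with C6 and C2 as the methylene ends, C1 still holding the aryl ring and C7 still holding the methyl group. S5 leaves with both oxygens.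

As drawn, from left to right, this step is a cheletropic loss of sulfur dioxide from a 3-sulfolene to a diene.

C6 stands next to the aryl-bearing C1 and C2 next to the methyl-bearing C7, so the two bonds to S5 are different bonds, and each needs its own numbers.

Charges are IAO charges and bond orders are Wiberg bond orders in the IAO basis.

Open questions, then. How long are the two bonds, and how much bond order do they keep, at points along the path? Where does the transition state lie? How high is it? Do the two bonds change together or one after the other? And what is the energy of the step between its two ends?

Energies are given in electronic energy at B3LYP-D3(BJ)/def2-SVP in the gas phase, unless something else is named, and a barrier is counted from the minimum at the reactant end of the path.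

On to the path. The thing to watch is the pair of bonds to S5, length and bond order side by side, with the energy at the same place.

In the calculation, 26% into the stretch of the path in which the bonds change, the electronic energy at B3LYP-D3(BJ)/def2-SVP in the gas phase stands at 14.2 kcal/mol above the minimum at the reactant end of the path; C6-S5 is 1.95 Å long (bond order 0.65), C2-S5 is 2.14 Å long (0.54).

Next stop is the top of the path. The transition state lies at 51% of the stretch of the path in which the bonds change. How high does that top stand? The calculation finds a barrier in electronic energy above the minimum at the reactant end of the path at B3LYP-D3(BJ)/def2-SVP in the gas phase that comes to 20.3 kcal/mol. Beside it stands a barrier in electronic energy above the minimum at the reactant end of the path at ωB97M-V/def2-TZVP//B3LYP-D3(BJ)/def2-SVP in the gas phase that comes to 35.0 kcal/mol. Judged by how far the bond changes have come, the transition state is central.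

Then the question of the two bonds to S5, taken as a pair and then one by one. Along the path the bonds change in one stage. C6-S5 reaches half of its change at 53% of the stretch of the path in which the bonds change, and C2-S5 reaches half of its change at 43% of that stretch.

Now the other side of the transition state, for the same two bonds and what remains of them. On the computed path, 98% into the stretch of the path in which the bonds change, the electronic energy at B3LYP-D3(BJ)/def2-SVP in the gas phase stands at 9.7 kcal/mol above the minimum at the reactant end of the path; C6-S5 is 2.72 Å long (bond order 0.09), C2-S5 is 2.90 Å long (0.05).

The point at 98% of that stretch is not the path's end: its energy stands 8.8 kcal/mol above the minimum at the product end of the path. The step has a 0.9 kcal/mol reaction energy in electronic energy between the minima at the two ends of the path at B3LYP-D3(BJ)/def2-SVP in the gas phase. Oxidised sulfur needs a larger basis than def2-SVP. On the same geometries the more reliable ωB97M-V/def2-TZVP gives this step a reaction energy of +14.8 kcal/mol.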